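Look at the reaction as drawn, `CC(C)O[CH2:2][C:7](=O)[N:9]=[N+:1]=[N-:3]>>CC(C)O[CH2:2][N:9]=[C:7]=O.[N:1]#[N:3]`: you have to make C2-N9, and you have to break C2-C7 and N9-N1. Read the labels on both sides. On the left C2 is bonded to C7, and C7 is bonded to N9; on the right C2 is bonded to N9, and N9 is bonded to C7. What stays in place? The oxygen on C2 with its isopropyl group stays, and so does the oxygen on C7. What about the three nitrogens? On the left they form a chain, N9, N1, N3, with a formal plus charge on N1 and a formal minus charge on N3. On the right N1 and N3 have left as a nitrogen molecule, and neither charge remains. Two more bonds change on the way: C7-N9 rises to a double bond, and N1-N3 rises to a triple bond.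

As drawn, from left to right, this step is a Curtius rearrangement.

The saddle point of this step and the minima on both sides were optimised at B3LYP-D3(BJ)/def2-SVP. Every other level in this lecture is a single point on those geometries. How high is the barrier at the level of the geometry? How far does the barrier differ from one level to the next, and what about the reaction energy? Each number below carries its level with it. The level is B3LYP-D3(BJ)/def2-SVP in the gas phase and the energies are given in electronic energy, unless something else is named; a barrier is counted from the reactant at its lowest located minimum.

Start at the geometry's own level: how high is the saddle point? The calculation gives a barrier of 35.6 kcal/mol in electronic energy above the reactant at its lowest located minimum at B3LYP-D3(BJ)/def2-SVP in the gas phase. And the step from left to right as a whole? Here you have a reaction energy of -47.6 kcal/mol in electronic energy between the separate, relaxed molecules of the two sides at B3LYP-D3(BJ)/def2-SVP in the gas phase.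

Now keep the geometries and change the level. Take B3LYP/6-31G(d) next: what does it give you? For the saddle point you get a barrier of 30.6 kcal/mol in electronic energy above the reactant at its lowest located minimum at B3LYP/6-31G(d)//B3LYP-D3(BJ)/def2-SVP in the gas phase. The step as a whole comes out with a reaction energy of -51.4 kcal/mol in electronic energy between the separate, relaxed molecules of the two sides at B3LYP/6-31G(d)//B3LYP-D3(BJ)/def2-SVP in the gas phase. Going from B3LYP-D3(BJ)/def2-SVP to B3LYP/6-31G(d)//B3LYP-D3(BJ)/def2-SVP, in electronic energy in the gas phase, lowers the barrier, counted from the reactant at its lowest located minimum, by 4.9 kcal/mol.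

Now turn to PBE0-D3(BJ)/def2-TZVP. What stands there for the same two questions? The saddle point carries a barrier of 34.9 kcal/mol in electronic energy above the reactant at its lowest located minimum at PBE0-D3(BJ)/def2-TZVP//B3LYP-D3(BJ)/def2-SVP in the gas phase. From left to right you have a reaction energy of -47.5 kcal/mol in electronic energy between the separate, relaxed molecules of the two sides at PBE0-D3(BJ)/def2-TZVP//B3LYP-D3(BJ)/def2-SVP in the gas phase. Going from B3LYP-D3(BJ)/def2-SVP to PBE0-D3(BJ)/def2-TZVP//B3LYP-D3(BJ)/def2-SVP, in electronic energy in the gas phase, moves the barrier, counted from the reactant at its lowest located minimum, by 0.7 kcal/mol, which counts as about the same.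

One level remains. What do you find there? The saddle point carries a barrier of 29.1 kcal/mol in electronic energy above the reactant at its lowest located minimum at ωB97M-V/def2-TZVP//B3LYP-D3(BJ)/def2-SVP in the gas phase. The step as a whole comes out with a reaction energy of -57.1 kcal/mol in electronic energy between the separate, relaxed molecules of the two sides at ωB97M-V/def2-TZVP//B3LYP-D3(BJ)/def2-SVP in the gas phase. Going from B3LYP-D3(BJ)/def2-SVP to ωB97M-V/def2-TZVP//B3LYP-D3(BJ)/def2-SVP, in electronic energy in the gas phase, lowers the barrier, counted from the reactant at its lowest located minimum, by 6.5 kcal/mol.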